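`c1cc(/[CH:2]=[CH:6]/[CH2:5][O:8][CH:7]=[CH2:9])ccn1`

A: Start with the bonds. C9-C2 forms and O8-C5 breaks. The starting molecule is `c1cc(/[CH:2]=[CH:6]/[CH2:5][O:8][CH:7]=[CH2:9])ccn1`, a pyridine ring carrying an alkene chain that ends in a vinyl ether.

B: And the bonds in between?

A: Read them off the drawing. C7-O8 rises to a double bond, which gives the aldehyde. C5-C6 rises to a double bond, which gives the terminal vinyl group. C9-C7 drops to a single bond, and C6-C2 drops to a single bond. The product is `c1cc([C@H:2]([CH2:9][CH:7]=[O:8])[CH:6]=[CH2:5])ccn1`, with the pyridine ring, the new methylene arm and the vinyl group all on C2.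

B: Six atoms take part: C2, C6, C5, O8, C7, C9. What shape do they take at the saddle point?

A: In the optimised transition state the reacting atoms form a ring of six atoms, and its shape is a boat.

B: Then the open questions. How high is the barrier at the level of the geometry? What does each other level give on those same geometries?

A: The convention comes before any energy: the level is B3LYP-D3(BJ)/def2-SVP in the gas phase and the energies are given in electronic energy, unless something else is named; a barrier is counted from the reactant at its lowest located minimum.

B: Go on, the geometry's own level.

A: The step has a 32.0 kcal/mol barrier in electronic energy above the reactant at its lowest located minimum at B3LYP-D3(BJ)/def2-SVP in the gas phase. For the two sides of the step the calculation finds a -12.0 kcal/mol reaction energy in electronic energy between the separate, relaxed molecules of the two sides at B3LYP-D3(BJ)/def2-SVP in the gas phase.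

B: Which level comes next on those geometries?

A: Next comes a 35.9 kcal/mol barrier in electronic energy above the reactant at its lowest located minimum at B3LYP/def2-SVP//B3LYP-D3(BJ)/def2-SVP in the gas phase. Put as a shift, at B3LYP-D3(BJ)/def2-SVP, in electronic energy, the D3(BJ) dispersion term lowers the barrier, counted from the reactant at its lowest located minimum, by 4.0 kcal/mol.

B: Now the other hybrid with the same basis set.

A: There the step has a 36.0 kcal/mol barrier in electronic energy above the reactant at its lowest located minimum at PBE0-D3(BJ)/def2-SVP//B3LYP-D3(BJ)/def2-SVP in the gas phase. As for the shift, set against B3LYP-D3(BJ)/def2-SVP, PBE0-D3(BJ)/def2-SVP//B3LYP-D3(BJ)/def2-SVP raises the barrier, counted from the reactant at its lowest located minimum, by 4.0 kcal/mol, both in electronic energy in the gas phase.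

B: And with the triple-zeta basis set?

A: On the same geometries the step has a 34.1 kcal/mol barrier in electronic energy above the reactant at its lowest located minimum at PBE0-D3(BJ)/def2-TZVP//B3LYP-D3(BJ)/def2-SVP in the gas phase, and set against B3LYP-D3(BJ)/def2-SVP, PBE0-D3(BJ)/def2-TZVP//B3LYP-D3(BJ)/def2-SVP raises the barrier, counted from the reactant at its lowest located minimum, by 2.1 kcal/mol, both in electronic energy in the gas phase.

B: Two range-separated levels remain. What do they give?

A: One comes out with a 37.9 kcal/mol barrier in electronic energy above the reactant at its lowest located minimum at ωB97X-D/def2-TZVP//B3LYP-D3(BJ)/def2-SVP in the gas phase. For it, set against B3LYP-D3(BJ)/def2-SVP, ωB97X-D/def2-TZVP//B3LYP-D3(BJ)/def2-SVP raises the barrier, counted from the reactant at its lowest located minimum, by 6.0 kcal/mol, both in electronic energy in the gas phase.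

B: The other?

A: It has a 38.4 kcal/mol barrier in electronic energy above the reactant at its lowest located minimum at ωB97M-V/def2-TZVP//B3LYP-D3(BJ)/def2-SVP in the gas phase, and set against B3LYP-D3(BJ)/def2-SVP, ωB97M-V/def2-TZVP//B3LYP-D3(BJ)/def2-SVP raises the barrier, counted from the reactant at its lowest located minimum, by 6.4 kcal/mol, both in electronic energy in the gas phase.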